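The drawing to read is `C[CH2:6][OH:9].C[C:1](C)=[N:5]CC#N>>C[CH:6]=[O:9].C[CH:1](C)[NH:5]CC#N`. On the left of the arrow stands an alcohol: C6 carries a methyl group, the oxygen O9 and the hydrogen H6, and O9 carries H9. Its partner is an imine: C1 carries two methyl groups and is double-bonded to N5, and N5 carries a methylene carbon with a cyano group on it. As drawn, from left to right, this step is an uncatalysed transfer of two hydrogens from an alcohol to an imine. Two bonds form, H6-C1 and H9-N5, and two break, H6-C6 and O9-H9. On the right of the arrow stand `C[CH:6]=[O:9]` and `C[CH:1](C)[NH:5]CC#N`. C6-O9 rises to a double bond, and C1-N5 drops to a single bond.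

The saddle point of this step and the minima on both sides were optimised at B3LYP-D3(BJ)/def2-SVP, and each of the other levels is a single point on those structures. How high is the barrier at the level of the optimisation? What does each of the other levels give for this saddle point, and how far does each of those values stand from the starting one? The level is B3LYP-D3(BJ)/def2-SVP in the gas phase, the energies are given in electronic energy and a barrier is counted from the separated molecules, unless something else is named.

To begin with, the calculation gives a barrier of 17.5 kcal/mol above the separated molecules, in electronic energy at B3LYP-D3(BJ)/def2-SVP in the gas phase. Now the other levels, one functional after another. Keeping the basis set, the next entry in the row is a barrier of 24.9 kcal/mol above the separated molecules, in electronic energy at B3LYP/def2-SVP//B3LYP-D3(BJ)/def2-SVP in the gas phase. The same basis set with another functional brings a barrier of 16.1 kcal/mol above the separated molecules, in electronic energy at PBE0-D3(BJ)/def2-SVP//B3LYP-D3(BJ)/def2-SVP in the gas phase. Then one functional appears on two basis sets, and its entry on the one basis set is a barrier of 25.9 kcal/mol above the separated molecules, in electronic energy at M06-2X/6-31G(d)//B3LYP-D3(BJ)/def2-SVP in the gas phase. On the other basis set, that functional brings a barrier of 28.6 kcal/mol above the separated molecules, in electronic energy at M06-2X/6-311+G(d,p)//B3LYP-D3(BJ)/def2-SVP in the gas phase. The closing level of the row has a functional and a basis set of its own, and there the computed value is a barrier of 27.4 kcal/mol above the separated molecules, in electronic energy at ωB97X-D/def2-TZVP//B3LYP-D3(BJ)/def2-SVP in the gas phase.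

What about the two ends of the reaction, with the barrier left aside? The row opens with a -7.4 kcal/mol reaction energy between the separate, relaxed molecules of the two sides, in electronic energy at B3LYP-D3(BJ)/def2-SVP in the gas phase. Next stands a -7.1 kcal/mol reaction energy between the separate, relaxed molecules of the two sides, in electronic energy at B3LYP/def2-SVP//B3LYP-D3(BJ)/def2-SVP in the gas phase. Then comes a -7.5 kcal/mol reaction energy between the separate, relaxed molecules of the two sides, in electronic energy at PBE0-D3(BJ)/def2-SVP//B3LYP-D3(BJ)/def2-SVP in the gas phase. The pair of basis sets for one functional brings a -6.7 kcal/mol reaction energy between the separate, relaxed molecules of the two sides, in electronic energy at M06-2X/6-31G(d)//B3LYP-D3(BJ)/def2-SVP in the gas phase. Its partner entry is a -4.8 kcal/mol reaction energy between the separate, relaxed molecules of the two sides, in electronic energy at M06-2X/6-311+G(d,p)//B3LYP-D3(BJ)/def2-SVP in the gas phase. The row closes with a -6.5 kcal/mol reaction energy between the separate, relaxed molecules of the two sides, in electronic energy at ωB97X-D/def2-TZVP//B3LYP-D3(BJ)/def2-SVP in the gas phase.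

Back to the barrier, and to the distance of each level from the starting one, taken in the same order. In electronic energy in the gas phase, the change from B3LYP-D3(BJ)/def2-SVP to B3LYP/def2-SVP//B3LYP-D3(BJ)/def2-SVP raises the barrier, counted from the separated molecules, by 7.4 kcal/mol. Next, in electronic energy in the gas phase, the change from B3LYP-D3(BJ)/def2-SVP to PBE0-D3(BJ)/def2-SVP//B3LYP-D3(BJ)/def2-SVP lowers the barrier, counted from the separated molecules, by 1.4 kcal/mol. Then, in electronic energy in the gas phase, the change from B3LYP-D3(BJ)/def2-SVP to M06-2X/6-31G(d)//B3LYP-D3(BJ)/def2-SVP raises the barrier, counted from the separated molecules, by 8.4 kcal/mol. For the second basis set of that pair, in electronic energy in the gas phase, the change from B3LYP-D3(BJ)/def2-SVP to M06-2X/6-311+G(d,p)//B3LYP-D3(BJ)/def2-SVP raises the barrier, counted from the separated molecules, by 11.1 kcal/mol. Finally, in electronic energy in the gas phase, the change from B3LYP-D3(BJ)/def2-SVP to ωB97X-D/def2-TZVP//B3LYP-D3(BJ)/def2-SVP raises the barrier, counted from the separated molecules, by 9.9 kcal/mol.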